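Start with the carbon that carries the silicon. In the starting acetate `CC(=O)OC[C:3]1=[CH:8][CH:1]=[CH:7][C@@H:4]1[SiH3:9]`, C4 is the one saturated carbon of a five-membered ring, and it holds a hydrogen and a silyl group, Si9, with its three hydrogens. C4 has two ring neighbours. One is C3, a ring carbon with no hydrogen, which carries the ring's other substituent: a methylene group bonded to the oxygen of an acetate ester. The other is C7, a plain ring carbon with one hydrogen and nothing else on it. Going on round the ring from C7 one meets C1, then C8, and C8 is joined back to C3. C1 and C8 each carry one hydrogen as well. The two ring double bonds are drawn between C3 and C8 and between C7 and C1, so the starting material is a cyclopentadiene with the silyl group on its saturated carbon and the acetate arm on a double-bond carbon right beside it.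

The change itself is one silicon moving one ring position. Si9-C7 forms and Si9-C4 breaks in the same step, so the silyl group passes from C4 to C7. The double bonds travel round the ring with it: C4-C3 rises to a double bond, C1-C8 rises to a double bond, C7-C1 drops to a single bond and C8-C3 drops to a single bond.

The product `CC(=O)OC[C:3]1=[CH:4][C@@H:7]([SiH3:9])[CH:1]=[CH:8]1` is an isomer of the starting material, still with a five-membered ring. C7 is now the saturated ring carbon, with the silyl group and one hydrogen on it. C4 keeps its one hydrogen. C3 still carries the acetate arm, and the ester group stands as it did. The arm and the silyl group began on neighbouring ring carbons; in the product, C4 lies between them.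

As drawn, this reaction is a [1,5]-sigmatropic shift of a silyl group around a cyclopentadiene ring; a card of that class is counted over 43 such reactions that we have computed ourselves, each with a path that joins its two ends; all of them are computed here along the path that moves the silyl group from the saturated ring carbon to the neighbouring ring carbon on the side away from the ring's other group, and start from a 5-(dimethylsilyl)cyclopentadiene with a group at position 1, a 5-silylcyclopentadiene with a group at position 1 or a 5-(trimethylsilyl)cyclopentadiene with a group at position 1. A barrier counts from the minimum at the reactant end of the path; all energies are electronic, at ωB97M-V/def2-TZVP//B3LYP-D3(BJ)/def2-SVP in the gas phase. Eight of ten barriers of the card lie between 12.3 kcal/mol and 14.3 kcal/mol; the median is 12.8 kcal/mol. How far such an estimate carries, the members show: left out in turn and given the median of the others, they are missed by 0.7 kcal/mol on the mean; for 91% of them the estimate lies within two kcal/mol. This reaction's own estimate, made without it, is 12.8 kcal/mol. Its calculated barrier is 11.8 kcal/mol. Against the card's middle eight tenths this barrier lies under the span's lower end. The estimate missed by 1.0 kcal/mol, too high; that is about as large as the card's mean error of 0.7 kcal/mol. At the saddle point, for Si9-C7 eight of ten of the card's reactions have 2.14 Å to 2.20 Å, the card estimates 2.15 Å, and the calculation gives 2.15 Å; for Si9-C4 eight of ten of the card's reactions have 2.14 Å to 2.19 Å, the card estimates 2.16 Å, and the calculation gives 2.16 Å. As judged by how far its bonds have changed, the saddle point is central.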